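`Brc1ccc([CH2:9][OH:7])cc1.C/[CH:4]=[N:1]/C>>Brc1ccc([CH:9]=[O:7])cc1.C[CH2:4][NH:1]C`

`Fc1ccccc1[CH2:9][OH:7].C/[CH:4]=[N:1]/C>>Fc1ccccc1[CH:9]=[O:7].C[CH2:4][NH:1]C`

Taken from left to right as drawn, the one reaction is an uncatalysed transfer of two hydrogens from an alcohol to an imine and so is the other.

Both reactions have one and the same imine on the left-hand side, with a methyl group on C4 and a methyl group on N1, and one and the same secondary amine, ethylmethylamine, on the right-hand side. Beside the imine stands a benzylic alcohol, in which C9 bears H9 and the hydroxyl oxygen O7, and O7 bears H7. Beside the amine stands the corresponding benzaldehyde, with C9 as the aldehyde carbon. The right-hand side has two bonds that the left-hand side lacks, H9-C4 and H7-N1. Two bonds of the left-hand side are gone, H9-C9 and O7-H7. C9-O7 rises to a double bond, and C4-N1 drops to a single bond. The one group that differs is the aryl ring, which stands directly on C9 on both sides of each reaction. In the 4-bromophenyl member the bromine sits on the ring carbon para to the one bonded to C9. In the 2-fluorophenyl member the fluorine sits on the ring carbon next to the one bonded to C9. Neither halogen stands on an atom whose bonds change.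

The level B3LYP-D3(BJ)/def2-SVP and electronic energy are common to the four reaction energies; in the solvent model no structure is relaxed again: reactants and products stand as optimised in the gas phase; a reaction energy is, for both members, the difference between the separate, relaxed molecules of the two sides, left-hand side subtracted from right-hand side; lower means further towards the negative; at 1.0 kcal/mol or less apart, two reaction energies are too close to call. For the reaction energy in the gas phase the calculation returns -8.6 kcal/mol for the 4-bromophenyl member and -7.5 kcal/mol for the 2-fluorophenyl member: a difference of 1.1 kcal/mol, and the 4-bromophenyl member lies lower. The reaction energies in a conductor-like polarizable continuum model of toluene are -7.9 kcal/mol (the 4-bromophenyl member) and -6.8 kcal/mol (the 2-fluorophenyl member); the difference comes to 1.1 kcal/mol, and the lower value belongs to the 4-bromophenyl member. The difference, the 2-fluorophenyl member's reaction energy less the 4-bromophenyl member's, is itself a reaction energy: that of a formal exchange, the 2-fluorophenyl member's reaction run forwards and the 4-bromophenyl member's run backwards. The step from the gas phase to the conductor-like model of toluene changes the reaction energy of the 4-bromophenyl member by +0.7 kcal/mol and that of the 2-fluorophenyl member by +0.7 kcal/mol; the difference is +1.1 kcal/mol both times: unchanged to the tenth. The count for this class covers 133 pairs built from 123 reactions: a reaction energy shifts by 0.3 kcal/mol in the median, a difference by 0.3 kcal/mol (sizes only); eight in ten differences change by 0.5 kcal/mol at most; ranking is possible in the gas phase for 91 pairs: in the conductor-like model of toluene the ranking comes out the same in 91, opposite in none, too close to call in none; this pair is part of that count. If the pair is a new one of this class, the difference in the conductor-like model of toluene can be put equal to the one in the gas phase, a rule that is off by 0.5 kcal/mol or less eight times out of ten; of the 91 ranked pairs the ranking survives in 91; in this class one reaction energy alone shifts no more than a difference changes: 0.3 kcal/mol against 0.3 kcal/mol in the median; whether the continuum model is right in itself, these counts do not say. The rule holds exactly here: the difference is the same to the tenth at both settings; the ranking is the same both times: the 4-bromophenyl member lies lower in the gas phase and in the conductor-like model of toluene.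

How often such an estimate holds was counted on some computed cases of the class; for further cases it may hold less often.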